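I start with what hangs on the ring in `CO[C:1]1=[N:4][C@@H:6](c2ccoc2)[CH2:3]1`. It is a four-membered ring of three carbons and one nitrogen, running C1, N4, C6, C3 and back to C1. C1 carries a methoxy group through its oxygen and has its double bond to N4. N4 has nothing on it beyond its two ring bonds. C6 holds one hydrogen and a furan ring, joined through a furan carbon that is not next to the furan oxygen. C3 is a plain methylene, bonded to C1 and to C6. C1 and C6 are not bonded to each other: N4 links them on one side and C3 on the other.

The reaction as drawn is `CO[C:1]1=[N:4][C@@H:6](c2ccoc2)[CH2:3]1>>CO[C:1](/[N:4]=[CH:6]/c1ccoc1)=[CH2:3]`. One molecule goes in and one comes out, with the same atoms, so this is a ring opening and nothing else. The one bond that breaks is C3-C6, between the methylene and the carbon holding the furan ring. That leaves an open chain running C3, C1, N4, C6. C3-C1 rises to a double bond, and C3 ends as a terminal methylene on the methoxy carbon. N4-C6 rises to a double bond, and C1-N4 drops to a single bond. The product `[CH2:3]=[C:1](/[N:4]=[CH:6]/c1ccoc1)OC` is a diene with a nitrogen in its chain. The methoxy group stays on C1 and the furan ring stays on C6. C6 is a stereocentre in the reactant and none in the product.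

No structure was relaxed in a solvent: each number there rests on single points at the gas-phase geometries and is set against the gas phase; energies are electronic, at B3LYP-D3(BJ)/def2-SVP, the barrier counted from the minimum at the reactant end of the path; 0.5 kcal/mol or less counts as about the same. In the calculation, opening the ring at C3-C6 faces a barrier of 28.7 kcal/mol in the gas phase. With the conductor-like model, acetonitrile raises the barrier by 0.6 kcal/mol; toluene raises it by 0.3 kcal/mol: the second counts as about the same as in the gas phase. With SMD, acetonitrile raises the barrier by 1.4 kcal/mol; toluene raises it by 1.0 kcal/mol. For acetonitrile SMD leaves the barrier 0.8 kcal/mol above the conductor-like model's, the larger of the two gaps between the models. The charges are IAO charges. The labelled atoms are the four ring atoms as drawn, C1, N4, C6 and C3, and at them C3-C6 breaks, C3-C1 and N4-C6 rise to double bonds, and C1-N4 drops to a single bond. Signs aside, the labelled atoms bear 0.11 e more charge at the transition state than at the reactant end of the path. In every 100 steps computed alike whose labelled atoms bear over 0.10 e more charge, signs aside, at the transition state, acetonitrile in the conductor-like model lowers the barrier in 64, raises it in 15 and leaves it about the same in 21: this step belongs to the 15 with the higher barrier; in SMD acetonitrile raises this step's barrier.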